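A sceptic starts with what the drawing alone can show: `CO/[CH:2]=[CH:9]/[CH:3]=[CH2:8].c1cc(C[CH:5]=[O:6])ccn1>>CO[C@@H:2]1[CH:9]=[CH:3][CH2:8][C@H:5](Cc2ccncc2)[O:6]1`. C2 carries the methoxy group, and C8 is a bare methylene end at the far terminus of the diene. C5 is an aldehyde carbon bearing one hydrogen and a methylene link to a pyridine ring, and O6 is its oxygen. Two bonds form: C8-C5 and C2-O6. C3-C9 rises to a double bond. C9-C2 drops to a single bond, C8-C3 drops to a single bond, and C5-O6 drops to a single bond. As drawn, from left to right, this step is a hetero-Diels-Alder reaction of a diene with a heterodienophile. In the calculation the transition state is endo, and its reacting atoms form a ring of six atoms.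

What has to be known next? How high is the barrier of this step, in which kind of energy, and counted from which starting point? Does one number answer all of that?

Any figure needs its terms stated, and here they are these: unless the sentence names something else, read every energy as electronic energy at ωB97M-V/def2-TZVP on geometries from B3LYP-D3(BJ)/def2-SVP in the gas phase and every barrier as measured from the separated molecules. The bare starting figure is a 16.3 kcal/mol barrier above the separated molecules, in electronic energy at ωB97M-V/def2-TZVP//B3LYP-D3(BJ)/def2-SVP in the gas phase. Is that the whole story once the vibrations are admitted? Next comes an 18.8 kcal/mol barrier above the separated molecules, in electronic energy with zero-point energy at ωB97M-V/def2-TZVP//B3LYP-D3(BJ)/def2-SVP in the gas phase. What of the thermal terms? The step then stands at a 17.8 kcal/mol barrier above the separated molecules, in enthalpy at ωB97M-V/def2-TZVP//B3LYP-D3(BJ)/def2-SVP in the gas phase. The next question concerns free energy, and the calculation has a 33.0 kcal/mol barrier above the separated molecules, in free energy (harmonic, 1 atm) at ωB97M-V/def2-TZVP//B3LYP-D3(BJ)/def2-SVP in the gas phase. How much of that figure rests on the handling of the low modes? The same saddle point now carries a 33.6 kcal/mol barrier above the separated molecules, in free energy (low modes after Grimme, 1 atm) at ωB97M-V/def2-TZVP//B3LYP-D3(BJ)/def2-SVP in the gas phase.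

The standard state of a free energy for dissolved molecules is the reference concentration at which each species is counted, a fixed molarity in place of a fixed gas pressure. With that reference, the count comes to a 31.7 kcal/mol barrier above the separated molecules, in free energy (low modes after Grimme, 1 M) at ωB97M-V/def2-TZVP//B3LYP-D3(BJ)/def2-SVP in the gas phase.

One assumption remains to be tested: must the count begin from partners far apart? The two partners also form a complex, a minimum at the reactant end of the path. From that zero the calculation places a 21.0 kcal/mol barrier above the complex of the two partners, in electronic energy at ωB97M-V/def2-TZVP//B3LYP-D3(BJ)/def2-SVP in the gas phase. The free energy from there is a 24.1 kcal/mol barrier above the complex of the two partners, in free energy (low modes after Grimme, 1 M) at ωB97M-V/def2-TZVP//B3LYP-D3(BJ)/def2-SVP in the gas phase. How far apart do the two zeros lie? Counted from the complex of the two partners the barrier in electronic energy at B3LYP-D3(BJ)/def2-SVP in the gas phase is 7.7 kcal/mol higher than counted from the separated molecules. One caution: in a basis of this size each partner borrows the other's basis functions once the two are close, which lowers the complex and the transition state by a few kcal/mol against the separated molecules (basis-set superposition).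

Where does the step lead? The path ends in a reaction energy that comes to -15.1 kcal/mol between the minima at the two ends of the path, in electronic energy at B3LYP-D3(BJ)/def2-SVP in the gas phase. The same path ends in a reaction energy that comes to -20.1 kcal/mol between the minima at the two ends of the path, in electronic energy at ωB97M-V/def2-TZVP//B3LYP-D3(BJ)/def2-SVP in the gas phase.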